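The reactant `C/[N:4]=[CH:7]/[CH:1]=[CH:2]\[O:6][C:3](=O)c1ccc(F)cc1` has two heteroatoms at the ends of one chain. N4 carries a methyl group and is double-bonded to C7, while O6 is bonded to C2 on one side and to the carbonyl carbon C3 on the other. C3 also bears a para-fluorophenyl ring. The chain from N4 to O6 runs through C7, C1 and C2, with a double bond between C1 and C2.

The step as drawn is `C/[N:4]=[CH:7]/[CH:1]=[CH:2]\[O:6][C:3](=O)c1ccc(F)cc1>>C[N:4](/[CH:7]=[CH:1]\[CH:2]=[O:6])[C:3](=O)c1ccc(F)cc1`. As drawn, from left to right, this step is a 1,5-shift of an acyl group from oxygen to nitrogen. In the drawing, N4-C3 forms and O6-C3 breaks. Along the chain, N4-C7 drops to a single bond, C7-C1 rises to a double bond, C1-C2 drops to a single bond and C2-O6 rises to a double bond. The product `C[N:4](/[CH:7]=[CH:1]\[CH:2]=[O:6])[C:3](=O)c1ccc(F)cc1` has an aldehyde group at C2, and its N4 carries the methyl group, C3 and C7.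

From the structures one would expect the nitrogen lone pair to reach C3 through a cyclic arrangement. The forecaster reasoned that electrons of the enol ester would be pushed along the chain as the acyl group departed. The forecaster judged an amide bond to be a better resting place for an acyl group than an enol ester bond. An aldehyde carbonyl and a push-pull enamine should bring further stability, and the forecaster concluded that the reaction should run clearly downhill. The fluoroaryl ring was thought to help the transfer slightly. At the saddle point, a tetrahedral-like C3 and partial loss of conjugation should cost energy. The chain would also need to reach an all-cisoid arrangement. The forecaster argued that the imine nitrogen should be only a moderate nucleophile, and that nothing around the molecule should stabilise a polar transition state.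

For the height of the saddle point, what follows is electronic energy at ωB97M-V/def2-TZVP on geometries from B3LYP-D3(BJ)/def2-SVP in the gas phase wherever nothing else is named, with each barrier counted from the reactant at its lowest located minimum. The calculation assigns the step a barrier of 14.7 kcal/mol in electronic energy above the reactant at its lowest located minimum at ωB97M-V/def2-TZVP//B3LYP-D3(BJ)/def2-SVP in the gas phase. The blind forecast of 27.0 kcal/mol for the barrier in electronic energy above the reactant at its lowest located minimum at ωB97M-V/def2-TZVP//B3LYP-D3(BJ)/def2-SVP in the gas phase lies 12.3 kcal/mol over the calculated value.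

With zero-point energy, the same saddle point has a barrier of 14.4 kcal/mol in electronic energy with zero-point energy above the reactant at its lowest located minimum at ωB97M-V/def2-TZVP//B3LYP-D3(BJ)/def2-SVP in the gas phase. In enthalpy, the step shows a barrier of 13.7 kcal/mol in enthalpy above the reactant at its lowest located minimum at ωB97M-V/def2-TZVP//B3LYP-D3(BJ)/def2-SVP in the gas phase. The harmonic treatment brings a barrier of 16.4 kcal/mol in free energy (harmonic, 1 atm) above the reactant at its lowest located minimum at ωB97M-V/def2-TZVP//B3LYP-D3(BJ)/def2-SVP in the gas phase. Going from electronic energy to free energy (harmonic, 1 atm) at B3LYP-D3(BJ)/def2-SVP in the gas phase raises the barrier, counted from the reactant at its lowest located minimum, by 1.7 kcal/mol. Treating the low modes after Grimme yields a barrier of 15.8 kcal/mol in free energy (low modes after Grimme, 1 atm) above the reactant at its lowest located minimum at ωB97M-V/def2-TZVP//B3LYP-D3(BJ)/def2-SVP in the gas phase.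

The standard state of a free energy is the reference at which each species is counted, and for dissolved species it is a fixed molar concentration instead of a fixed gas pressure. On that molar footing, the two treatments give a barrier of 16.4 kcal/mol in free energy (harmonic, 1 M) above the reactant at its lowest located minimum at ωB97M-V/def2-TZVP//B3LYP-D3(BJ)/def2-SVP in the gas phase and a barrier of 15.8 kcal/mol in free energy (low modes after Grimme, 1 M) above the reactant at its lowest located minimum at ωB97M-V/def2-TZVP//B3LYP-D3(BJ)/def2-SVP in the gas phase.

The path closes with a reaction energy in electronic energy between the minima at the two ends of the path at ωB97M-V/def2-TZVP//B3LYP-D3(BJ)/def2-SVP in the gas phase that comes to -3.8 kcal/mol. Its geometry level yields a reaction energy in electronic energy between the minima at the two ends of the path at B3LYP-D3(BJ)/def2-SVP in the gas phase that comes to -5.4 kcal/mol. The two sides show a reaction energy in electronic energy between the separate, relaxed molecules of the two sides at ωB97M-V/def2-TZVP//B3LYP-D3(BJ)/def2-SVP in the gas phase that comes to -3.2 kcal/mol. The blind forecast of -12.0 kcal/mol for the reaction energy in electronic energy between the separate, relaxed molecules of the two sides at ωB97M-V/def2-TZVP//B3LYP-D3(BJ)/def2-SVP in the gas phase lies 8.8 kcal/mol under the calculated value.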